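`C1CCC(/[CH:2]=[CH:5]\[CH2:8][O:9][C:4]#[N:6])C1>>C1CCC([C@@H:2]([N:6]=[C:4]=[O:9])[CH:5]=[CH2:8])C1`

`CCO/[CH:2]=[CH:5]\[CH2:8][O:9][C:4]#[N:6]>>CCO[C@@H:2]([CH:5]=[CH2:8])[N:6]=[C:4]=[O:9]`

The two reactions drawn here belong to one class: read from left to right, each is a [3,3]-sigmatropic rearrangement of an allylic cyanate or thiocyanate to an isocyanate or isothiocyanate.

The single change between the two structures lies on C2: the cyclopentyl member carries a cyclopentyl ring there, joined through a ring carbon, and the ethoxy member carries an ethoxy group, joined through its oxygen. The rest of the two reactants is identical. Each is an allylic cyanate in which C2 is double-bonded to C5, C5 is joined to the methylene carbon C8, and C8 bears O9, which in turn carries the cyano group of C4 and N6. In both reactions the bond N6-C2 forms and the bond O9-C8 breaks. At the transition state the reacting atoms form a ring of six atoms. C5-C2 drops to a single bond, C8-C5 rises to a double bond and C4-O9 rises to a double bond, while N6-C4, triple in the reactant, is a double bond in the product. The varied group therefore sits directly on an atom that gains a bond. Each product is an allylic isocyanate: C2 bears hydrogen, the varied group, the isocyanate nitrogen N6 and a vinyl group made up of C5 and C8.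

The numbers compared are electronic energies in the gas phase; the zero of both barriers is the reactant at its lowest located minimum; no lower barrier is named where the two lie within 1.0 kcal/mol; each structure is the one optimised at B3LYP-D3(BJ)/def2-SVP, whatever the level of its energy.

At B3LYP/def2-SVP the calculation gives 17.1 kcal/mol for the cyclopentyl member and 11.3 kcal/mol for the ethoxy member: the two lie 5.8 kcal/mol apart, and the ethoxy member has the lower barrier.

The cyclopentyl member's barrier stands at 15.0 kcal/mol and the ethoxy member's at 9.8 kcal/mol at B3LYP-D3(BJ)/def2-SVP: the ethoxy member has the lower barrier, by 5.2 kcal/mol.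

With the change of level the cyclopentyl member's barrier moves by -2.1 kcal/mol and the ethoxy member's by -1.5 kcal/mol; the ethoxy member's barrier less the cyclopentyl member's makes a gap of -5.8 kcal/mol before the change and of -5.2 kcal/mol after, a move of 0.6 kcal/mol.

Over 209 counted pairs, made of 152 reactions of this class, a gap moves by 0.5 kcal/mol in the median where a barrier moves by 1.5 kcal/mol (sizes alone), and by 1.2 kcal/mol or less in eight pairs of ten; counted over the 146 pairs whose gap is called at B3LYP/def2-SVP: the same order at B3LYP-D3(BJ)/def2-SVP in 134, the other order in none, too close to call in 12; the count takes in this pair too.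

When a further pair of the class is taken up, the gap at B3LYP-D3(BJ)/def2-SVP is usually found within 1.2 kcal/mol of the gap at B3LYP/def2-SVP; a barrier by itself moves by 1.5 kcal/mol in the median, at least twice as far as a gap (0.5 kcal/mol); what is counted is what the change of level does to a pair's gap, not the error of either level.

Worked on this pair: a move of 0.6 kcal/mol, within the allowance of 1.2 kcal/mol; and the order stands: the lower barrier is the ethoxy member's at B3LYP/def2-SVP and at B3LYP-D3(BJ)/def2-SVP.

How often such an estimate holds was counted on some computed cases of the class; for further cases it may hold less often.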